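`Brc1ccc([C:2]([CH:3]=[C:10]=[O:4])=[O:7])cc1.CO[C:6]#[CH:5]`

Which bonds change in this step, what sits at its reacting atoms, and how large is its computed barrier? A para-bromophenyl group sits on the ketone carbon C2 and a methoxy group on the alkyne carbon C6 in `Brc1ccc([C:2]([CH:3]=[C:10]=[O:4])=[O:7])cc1.CO[C:6]#[CH:5]>>CO[c:6]1[o:7][c:2](-c2ccc(Br)cc2)[cH:3][c:10](=[O:4])[cH:5]1`. As drawn, from left to right, this step is a [4+2] cycloaddition of an alpha-oxoketene with an alkyne to a 4H-pyran-4-one. C2 also bears O7 and is joined to C3, which carries one hydrogen and is doubly bonded to the ketene carbon C10, and C10 in turn is doubly bonded to O4. At the other end of the triple bond from C6 stands C5, with one hydrogen. Two bonds form. O7-C6 forms between the ketone oxygen and the alkyne carbon bearing the methoxy group, and C10-C5 forms between the ketene carbon and the alkyne carbon bearing hydrogen. C6-C5 drops from a triple to a double bond, O7-C2 drops to a single bond, C3-C10 drops to a single bond, and C2-C3 rises to a double bond. The four atoms O7, C2, C3 and C10 of the oxoketene and the two alkyne carbons make up the ring of the product `CO[c:6]1[cH:5][c:10](=[O:4])[cH:3][c:2](-c2ccc(Br)cc2)[o:7]1`, six atoms with O7 as its one heteroatom. C6 stands between O7 and C5 in that ring and also holds the methoxy oxygen, which puts two oxygens on one carbon. A solvent model enters by single points alone, on the geometries optimised in the gas phase; barriers are told in electronic energy, at B3LYP-D3(BJ)/def2-SVP; every barrier is taken from the separated molecules. The barrier of this step is 2.6 kcal/mol in the gas phase, 5.7 kcal/mol in a conductor-like polarizable continuum model of acetonitrile: a change of +3.1 kcal/mol. Among the steps counted for the class, 277 in all, the same change of medium shifts the barrier by +2.6 kcal/mol in the median, and by +1.4 kcal/mol to +3.3 kcal/mol in eight of ten; this step, itself counted, lies within that span. When a further step of the class is taken up, the barrier in the gas phase plus 2.6 kcal/mol serves as the estimate of the one in the conductor-like model of acetonitrile, plus or minus 1.2 kcal/mol, the farthest that the span runs from its median; no error of a continuum model is in that margin, only the spread of the shift. Carried out on this step, the rule gives 2.6 kcal/mol plus 2.6 kcal/mol, that is 5.2 kcal/mol; the barrier computed in the conductor-like model of acetonitrile is 5.7 kcal/mol; the two lie 0.5 kcal/mol apart, inside the margin; the barrier in the gas phase, left as it is, lies 3.1 kcal/mol from the value computed in the conductor-like model of acetonitrile.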